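What happens in the step `CCOC(=O)C[S:7]C.C=CC[CH2:9][Br:8]>>C=CC[CH2:9][S@@+:7](C)CC(=O)OCC.[Br-:8]`, how high is its barrier, and what does its transition state look like?

The forecaster thought of sulfur as a soft, polarizable atom that should suit an attack on a saturated carbon. Let us put that thought beside the drawing. The step drawn here, read from left to right, is a bimolecular alkylation of a sulfide by an alkyl halide to a sulfonium salt. Partner A is `CCOC(=O)C[S:7]C`, which bears S7, and partner B is `C=CC[CH2:9][Br:8]`, which bears Br8 and C9. In the drawing, S7 carries a methyl group and a methylene group joined to the ester group. C9 bears the bromine and stands at one end of a four-carbon chain with a double bond at its other end. Two bonds change: S7-C9 forms and C9-Br8 breaks. On the right, sulfur has three carbon neighbours and a positive charge, and bromine stands alone as the bromide anion.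

Now back to the forecaster's reasoning. It reasoned that the ester group should lower the nucleophilicity of S7 somewhat. It thought that a primary carbon like C9 would be easy to reach from the back. It expected bromide to be a good leaving group. The forecaster argued that the ester group and the need to make ion-pair character from neutral molecules would push the barrier upward. It expected a central transition state from a soft nucleophile and a good leaving group at a primary carbon. The forecaster pictured the two changing bonds as equally long there.

Let us take the geometry first, then the charges, then the energies. The path runs in one stage. Begin with bromine, where the path starts from a C9-Br8 distance of 1.99 Å at the reactant end of the path. The optimised transition state has a C9-Br8 distance of 2.57 Å at the transition state, and the forecast of 2.45 Å for C9-Br8 is 0.12 Å shorter than the calculated value and counts as a hit. Turning to sulfur, the same structure has an S7-C9 distance of 2.51 Å, and the forecast of 2.45 Å for S7-C9 is 0.06 Å shorter than the calculated value and counts as a hit. The far end of the path holds an S7-C9 distance of 1.84 Å at the product end of the path. Back at the transition state, the three reacting atoms span an angle S7-C9-Br8 of 160° at the transition state.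

Lengths are easy to picture, but bond orders let us count how far each bond has come. For these, note that the bond orders are of Wiberg's kind, in the IAO basis and the charges are IAO charges, at B3LYP-D3(BJ)/ma-def2-SVP (with p functions on hydrogen). The calculation has S7-C9 with a bond order of 0.37 at the transition state and C9-Br8 with a bond order of 0.43. S7-C9 stands at 38% of its change in bond order, and C9-Br8 stands at 55% of its change in bond order. The two forming and breaking bonds have made 47% of their change in bond order on average. The blind forecast that the transition state would be central holds: the saddle point is central.

Next, follow the electrons. Bromine carries -0.14 e on Br8 at the reactant end of the path and -0.66 e on Br8 at the transition state. Sulfur carries 0.08 e on S7 at the reactant end of the path and 0.29 e on S7 at the transition state. For C9 the pair is -0.24 e on C9 at the reactant end of the path and -0.11 e on C9 at the transition state. Between the two molecules, partner A has given up 0.29 e of charge at the transition state, and partner B has taken up 0.29 e of charge at the transition state.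

That brings us to the energies, and one convention covers them: unless something else is named, an energy here is a free energy (harmonic, 1 M) at ωB97M-V/def2-TZVP on geometries from B3LYP-D3(BJ)/ma-def2-SVP (with p functions on hydrogen) in a conductor-like polarizable continuum model of acetonitrile, and a barrier is counted from the separated molecules; the geometries were optimised in that medium too. Start with the cost of reshaping each molecule. The electronic distortion energy of partner A at B3LYP-D3(BJ)/ma-def2-SVP (with p functions on hydrogen) in a conductor-like polarizable continuum model of acetonitrile, 0.3 kcal/mol, is smaller than that of partner B, 24.8 kcal/mol. Against that cost stands an electronic interaction energy of -11.8 kcal/mol between the two distorted partners at the transition state at B3LYP-D3(BJ)/ma-def2-SVP (with p functions on hydrogen) in a conductor-like polarizable continuum model of acetonitrile. For the whole step, the computed balance is a 4.2 kcal/mol reaction energy in free energy (harmonic, 1 M) between the separate, relaxed molecules of the two sides at ωB97M-V/def2-TZVP//B3LYP-D3(BJ)/ma-def2-SVP (with p functions on hydrogen) in a conductor-like polarizable continuum model of acetonitrile. The electronic profile has a 13.2 kcal/mol barrier in electronic energy above the separated molecules at B3LYP-D3(BJ)/ma-def2-SVP (with p functions on hydrogen) in a conductor-like polarizable continuum model of acetonitrile. Now for the height you asked about: the calculation gives a 28.5 kcal/mol barrier in free energy (harmonic, 1 M) above the separated molecules at ωB97M-V/def2-TZVP//B3LYP-D3(BJ)/ma-def2-SVP (with p functions on hydrogen) in a conductor-like polarizable continuum model of acetonitrile. The blind forecast of 24.0 kcal/mol for the barrier in free energy (harmonic, 1 M) above the separated molecules at ωB97M-V/def2-TZVP//B3LYP-D3(BJ)/ma-def2-SVP (with p functions on hydrogen) in a conductor-like polarizable continuum model of acetonitrile lies 4.5 kcal/mol under the calculated value.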